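`COc1cccc[n:1]1.[CH3:7][Br:4]`

What stays the same? Each reaction starts from a six-membered ring holding one nitrogen, and each takes the same partner, `[CH3:7][Br:4]`. In both, the ring nitrogen N1 attacks the methyl carbon C7: N1-C7 forms, C7-Br4 breaks, bromide leaves, and N1 ends with a formal positive charge. Written out, the methoxy member is `COc1cccc[n:1]1.[CH3:7][Br:4]>>COc1cccc[n+:1]1[CH3:7].[Br-:4]`, and the isopropyl member is `CC(C)c1cccc[n:1]1.[CH3:7][Br:4]>>CC(C)c1cccc[n+:1]1[CH3:7].[Br-:4]`.

What differs is one group. The ring carbon bonded to N1 carries a methoxy group in one reaction, joined through oxygen, and an isopropyl group in the other, joined through carbon. That ring carbon neither gains nor loses a bond, and the group on it neither gains nor loses one either; the group sits next to an atom that gains a bond. Three things have to be known about this change. Does the barrier differ between the two members, and by how much? Does the structure at the saddle point differ? And does the end of the step differ?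

A number means little until its terms are fixed: unless something else is named, an energy here is an electronic energy at ωB97M-V/def2-TZVP on geometries from B3LYP-D3(BJ)/ma-def2-SVP (with p functions on hydrogen) in a conductor-like polarizable continuum model of acetonitrile, and a barrier is counted from the separated molecules; the geometries were optimised in that medium too. How high, then, is the barrier in each case? In the calculation, from the isopropyl member to the methoxy member the barrier in electronic energy above the separated molecules at ωB97M-V/def2-TZVP//B3LYP-D3(BJ)/ma-def2-SVP (with p functions on hydrogen) in a conductor-like polarizable continuum model of acetonitrile goes up by 1.6 kcal/mol, from 15.5 kcal/mol to 17.1 kcal/mol.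

A barrier is one energy and describes no structure. The group stands next to N1. The bond to ask about next is N1-C7: how long is it at the transition state, and what share of its change in bond order has it made? Then C7-Br4, the bond that breaks: how long, and what share? Shares of bond order need a definition: the bond orders are of Wiberg's kind, in the IAO basis, at B3LYP-D3(BJ)/ma-def2-SVP (with p functions on hydrogen). In the optimised structures, the two members are about the same in the N1-C7 distance, the C7-Br4 distance, the share of its change in bond order that N1-C7 has made and the share of its change in bond order that C7-Br4 has made, all at the transition state.

Where on the path do the two saddle points stand? On the computed path, the transition state is early in both members.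

The third question concerns the end of the step, with bromide gone and the methylated ring on its own. For that end, the reaction energy in electronic energy between the separate, relaxed molecules of the two sides at ωB97M-V/def2-TZVP//B3LYP-D3(BJ)/ma-def2-SVP (with p functions on hydrogen) in a conductor-like polarizable continuum model of acetonitrile for the isopropyl member, -17.1 kcal/mol, is lower than that for the methoxy member, -15.2 kcal/mol.

One check remains. The geometries carry energies of their own, from the method that optimised them: what do the two barriers come to there? With those energies, the barrier in electronic energy above the separated molecules at B3LYP-D3(BJ)/ma-def2-SVP (with p functions on hydrogen) in a conductor-like polarizable continuum model of acetonitrile for the methoxy member, 11.6 kcal/mol, is higher than that for the isopropyl member, 9.6 kcal/mol.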